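Which bonds does the step `O=[C:4]=[CH:8]Br.CCOC[CH:7]=[O:1]>>CCOC[C@H:7]1[C@H:8](Br)[C:4](=O)[O:1]1` make, and which does it reduce, between which labelled atoms? On the ketene, a bromine atom and a hydrogen sit on C8, next to C4, which carries the unlabelled oxygen; on the aldehyde, a hydrogen and an ethoxymethyl group sit on C7, next to O1. The step drawn here, read from left to right, is a [2+2] cycloaddition of a ketene with a carbonyl compound to a beta-lactone. The left side consists of two separate molecules. `O=[C:4]=[CH:8]Br` is bromoketene, with C8 double-bonded to C4 and C4 double-bonded to its oxygen. `CCOC[CH:7]=[O:1]` is ethoxyacetaldehyde, with C7 double-bonded to O1 in its carbonyl group. The right side is one molecule, `CCOC[C@H:7]1[C@H:8](Br)[C:4](=O)[O:1]1`. It contains a four-membered ring. The new bonds are C8-C7, which joins the two substituted carbons, and C4-O1, which joins the ketene carbon to the aldehyde oxygen. C8-C4 drops to a single bond. C7-O1 drops to a single bond. In the ring, C4 is bonded to O1 and C8, and its double bond to the unlabelled oxygen forms a carbonyl group beside O1. C7 and C8 are stereocentres, and the drawing gives each a defined configuration. The two levels differ in how the energy is computed, not in the structures: the geometries are those of B3LYP-D3(BJ)/def2-SVP; the comparison is of electronic energies in the gas phase; by reaction energy is meant the difference between the separate, relaxed molecules of the two sides. At M06-2X/def2-TZVP this step's reaction energy is -37.2 kcal/mol; at ωB97M-V/def2-TZVP it is -38.7 kcal/mol: a shift of -1.5 kcal/mol. For this class (383 counted steps), the median shift is -1.7 kcal/mol and eight of ten fall between -2.2 kcal/mol and -1.2 kcal/mol; this step is among those counted and lies inside that span. For a further step in this class, its reaction energy at M06-2X/def2-TZVP less 1.7 kcal/mol stands for the one at ωB97M-V/def2-TZVP, give or take 0.5 kcal/mol, as far as that span reaches from the median; that margin is on the change of level alone. This step by the rule: -37.2 kcal/mol less 1.7 kcal/mol comes to -38.9 kcal/mol; the calculation at ωB97M-V/def2-TZVP has -38.7 kcal/mol, 0.2 kcal/mol away, inside the margin.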